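One position varies here, position 10, along with whatever hangs on it. Four groups are tried on the same propyl chain. I take them in turn: the acetate `C[CH2:12][CH2:8][O:10][C:7](C)=[O:6]`, the xanthate `C[CH2:12][CH2:8][O:10][C:9](=[S:11])SC`, the methyl selenoxide `C[CH2:12][CH2:8][Se@:10](C)=[O:5]`, the methyl sulfoxide `C[CH2:12][CH2:8][S@@:10](C)=[O:1]`.

I start with what they share. Every member gives propene, `[CH2:8]=[CH:12]C`, and a second molecule that carries off H12. In every member H12-C12 breaks. In every member the bond from C8 to position 10 breaks. In every member C12-C8 rises to a double bond. And H12 lands on a doubly bonded atom of the leaving group, whose double bond drops to a single bond. That is an internal elimination through a ring. I write the acetate out once to fix the numbering: `C[CH2:12][CH2:8][O:10][C:7](C)=[O:6]>>C[CH:12]=[CH2:8].C[C:7](=[O:10])[OH:6]`.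

Now the differences, read off the drawings. In the acetate and the xanthate, position 10 is an oxygen. It is joined to a carbon, and that carbon holds the doubly bonded atom that takes H12. That puts one atom between position 10 and the acceptor. I count the ring: H12, C12, C8, O10, the carbon, the acceptor. Six atoms. In the acetate H12-O6 forms. In the xanthate H12-S11 forms. In both of them C8-O10 breaks, and the other bond of O10, to C7 in the acetate and to C9 in the xanthate, rises to a double bond.

In the methyl selenoxide and the methyl sulfoxide the acceptor oxygen sits directly on position 10. No atom lies in between. I count again: H12, C12, C8, position 10, the oxygen. Five atoms. In the methyl selenoxide C8-Se10 breaks and H12-O5 forms. In the methyl sulfoxide C8-S10 breaks and H12-O1 forms.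

I have two groups, then. Six-membered ring, oxygen at position 10: acetate and xanthate. Five-membered ring, selenium or sulfur at position 10: methyl selenoxide and methyl sulfoxide. Within the first group the acceptor atom differs. Within the second the atom at position 10 differs.

How high is the barrier in each? I need a convention before any energy: barriers are counted from the reactant at its lowest located minimum; unless something else is named they are given in electronic energy, in the gas phase, at M06-2X/def2-TZVP//B3LYP-D3(BJ)/def2-SVP. At this level the four come out as follows, in rising order of the barrier: the methyl selenoxide member, 25.6 kcal/mol; the methyl sulfoxide member, 36.0 kcal/mol; the xanthate member, 47.2 kcal/mol; the acetate member, 55.7 kcal/mol. The calculation gives a range of 30.1 kcal/mol between the lowest and the highest value of the barrier in the series.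

What else changes from member to member? I take one quantity at a time. Now the reaction energies. At this level they stand thus, in rising order of the reaction energy between the separate, relaxed molecules of the two sides at M06-2X/def2-TZVP: the methyl selenoxide member, 0.3 kcal/mol; the xanthate member, 13.4 kcal/mol; the methyl sulfoxide member, 17.0 kcal/mol, and the acetate member, 17.6 kcal/mol, about the same.

Next I look inside the transition states. A word on the measure: the bond orders are of Wiberg's kind, in the IAO basis, at B3LYP-D3(BJ)/def2-SVP. Where on the path does each saddle point lie? By this measure the transition state is central in all four members.

How far has the bond from C8 to position 10 come? The calculation puts the members in rising order of the share of its change in bond order that the bond named has made at the transition state: the methyl selenoxide member, C8-Se10, 45%; the methyl sulfoxide member, C8-S10, 52%; the acetate member, C8-O10, 59%, and the xanthate member, C8-O10, 64%, about the same.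

How far has H12 left C12? Here the members stand in rising order of the share of its change in bond order that H12-C12 has made at the transition state: the xanthate member, 39%; the methyl selenoxide member, 48%, and the methyl sulfoxide member, 52%, and the acetate member, 53%, about the same.

How far has H12 reached its acceptor? For that bond the members stand in rising order of the share of its change in bond order that the bond named has made at the transition state: the xanthate member, H12-S11, 33%; the acetate member, H12-O6, 46%, and the methyl selenoxide member, H12-O5, 46%, and the methyl sulfoxide member, H12-O1, 50%, about the same.

How evenly do the bonds change within one member? The calculation ranks the four in rising order of the synchronicity at the transition state: the xanthate member, 0.79; the acetate member, 0.94, and the methyl selenoxide member, 0.98, and the methyl sulfoxide member, 0.99, about the same.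

The xanthate deserves a look of its own. Within it, at the transition state of the xanthate member, H12-S11 is less advanced than C8-O10, and at the transition state of the xanthate member, C8-O10 is further along than H12-C12.

Then the methyl sulfoxide. By the bond orders, at the transition state of the methyl sulfoxide member, H12-O1, H12-C12 and C8-S10 are about equally far along.

One question is left. I go back to the two energy lists and take the members pair by pair. Does the reaction energy go along with the barrier among these four?

Among the four members, in four of the five pairs that differ in both, the lower barrier in electronic energy above the reactant at its lowest located minimum at M06-2X/def2-TZVP//B3LYP-D3(BJ)/def2-SVP in the gas phase goes with the lower reaction energy between the separate, relaxed molecules of the two sides, in the other one with the higher; in one further pair the barrier differs though the reaction energy does not.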